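The case is the reaction `O=C(C(F)(F)F)[c:9]1nc[cH:8][n:4][n:3]1.COC(=O)CC[C:6]#[CH:2]>>COC(=O)CC[c:6]1[c:9](C(=O)C(F)(F)F)nc[cH:8][cH:2]1.[N:4]#[N:3]`, and the drawn structures already say which groups stand at the reacting atoms. In the six-membered ring of `O=C([c:9]1nc[cH:8][n:4][n:3]1)C(F)(F)F`, C9 carries the trifluoroacetyl group and is bonded to N3 and to the ring's third nitrogen, while C8 carries a hydrogen and is bonded to N4. N3 and N4 are neighbours, and C9 and C8 are separated by two atoms on either way round the ring. In `[CH:2]#[C:6]CCC(=O)OC`, the triple bond joins C6, which bears a chain of two methylene groups ending in the methyl ester group, to C2, which bears a hydrogen. As drawn, C9-C6 and C8-C2 form, so the trifluoroacetyl group and the ester-bearing chain end up on neighbouring carbons of a new six-membered ring. C9-N3 and N4-C8 break, and N3 and N4 leave as dinitrogen.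

As drawn, from left to right, this step is a Diels-Alder reaction of a triazine or pyridazine with an alkyne in which dinitrogen leaves in the same kinetic step. From the saddle point the path followed at this level leads down to the aromatic ring and dinitrogen and passes the bicyclic adduct's geometry without stopping at a minimum.

The structures leave the energies open. How high does the saddle point of this step lie, and how far does that number differ from level to level? The saddle point and the minima on both sides were optimised at B3LYP-D3(BJ)/def2-SVP, and every other level named below is a single point on those geometries. Unless something else is named, an energy here is an electronic energy at B3LYP-D3(BJ)/def2-SVP in the gas phase and a barrier is counted from the separated molecules.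

The first single point keeps the functional of the optimisation and takes another basis set: going from B3LYP-D3(BJ)/def2-SVP to B3LYP-D3(BJ)/6-31G(d)//B3LYP-D3(BJ)/def2-SVP, in electronic energy in the gas phase, lowers the barrier, counted from the separated molecules, by 1.3 kcal/mol. A second functional comes next, with two basis sets in turn. With the first of them, going from B3LYP-D3(BJ)/def2-SVP to M06-2X/6-311+G(d,p)//B3LYP-D3(BJ)/def2-SVP, in electronic energy in the gas phase, raises the barrier, counted from the separated molecules, by 3.9 kcal/mol. With the second, going from B3LYP-D3(BJ)/def2-SVP to M06-2X/def2-TZVP//B3LYP-D3(BJ)/def2-SVP, in electronic energy in the gas phase, raises the barrier, counted from the separated molecules, by 6.4 kcal/mol. The series closes with a third functional: going from B3LYP-D3(BJ)/def2-SVP to ωB97M-V/def2-TZVP//B3LYP-D3(BJ)/def2-SVP, in electronic energy in the gas phase, raises the barrier, counted from the separated molecules, by 5.7 kcal/mol.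

Now the barriers themselves, in the same order. The reference for all of these shifts is a 14.2 kcal/mol barrier at B3LYP-D3(BJ)/def2-SVP in the gas phase, in electronic energy, above the separated molecules. The single point with the same functional comes to a 12.9 kcal/mol barrier at B3LYP-D3(BJ)/6-31G(d)//B3LYP-D3(BJ)/def2-SVP in the gas phase, in electronic energy, above the separated molecules. The second functional has an 18.1 kcal/mol barrier at M06-2X/6-311+G(d,p)//B3LYP-D3(BJ)/def2-SVP in the gas phase, in electronic energy, above the separated molecules with its first basis set. With its second basis set, the calculation has a 20.6 kcal/mol barrier at M06-2X/def2-TZVP//B3LYP-D3(BJ)/def2-SVP in the gas phase, in electronic energy, above the separated molecules. The third functional stands at a 19.9 kcal/mol barrier at ωB97M-V/def2-TZVP//B3LYP-D3(BJ)/def2-SVP in the gas phase, in electronic energy, above the separated molecules.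

One question concerns the two ends of the step: how much energy separates the two reactants from the two products? The reference here is a reaction energy of -107.7 kcal/mol at B3LYP-D3(BJ)/def2-SVP in the gas phase, in electronic energy, between the separate, relaxed molecules of the two sides. In the same order, the next single point has a reaction energy of -107.7 kcal/mol at B3LYP-D3(BJ)/6-31G(d)//B3LYP-D3(BJ)/def2-SVP in the gas phase, in electronic energy, between the separate, relaxed molecules of the two sides. The second functional gives a reaction energy of -107.9 kcal/mol at M06-2X/6-311+G(d,p)//B3LYP-D3(BJ)/def2-SVP in the gas phase, in electronic energy, between the separate, relaxed molecules of the two sides with its first basis set. Its second basis set gives a reaction energy of -106.8 kcal/mol at M06-2X/def2-TZVP//B3LYP-D3(BJ)/def2-SVP in the gas phase, in electronic energy, between the separate, relaxed molecules of the two sides. The third functional ends the series with a reaction energy of -108.0 kcal/mol at ωB97M-V/def2-TZVP//B3LYP-D3(BJ)/def2-SVP in the gas phase, in electronic energy, between the separate, relaxed molecules of the two sides.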